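`[Pd+:1]<-1(<-[P:5](CC[P:3]1(c1ccccc1)c1ccccc1)(c1ccccc1)c1ccccc1)[CH2:2][CH2:4]c1cc(/C(=N/[H])N)cc(c1OCc1ccc(cc1)/C(N)=N/[H])Cl`

Both sides of this step keep the same palladium, the same five-membered chelate ring through P3 and P5, and the same aryl ring on C4, which carries a chlorine, an amidine and a benzyl ether bearing another amidine. You asked what it costs to move H4 from C4 onto the metal, and the answer starts from the drawing of the step.

`[Pd+:1]<-1(<-[P:5](CC[P:3]1(c1ccccc1)c1ccccc1)(c1ccccc1)c1ccccc1)[CH2:2][CH2:4]c1cc(/C(=N/[H])N)cc(c1OCc1ccc(cc1)/C(N)=N/[H])Cl>>[PdH+:1]<-1<-2(<-[CH:4](=[CH2:2]2)c2c(OCc3ccc(cc3)/C(N)=N/[H])c(cc(/C(N)=N/[H])c2)Cl)<-[P:3](c2ccccc2)(CC[P:5]1(c1ccccc1)c1ccccc1)c1ccccc1`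

The change drawn is a beta-hydride elimination at cationic palladium. By the drawing, Pd1-H4 forms, and C4-H4 breaks; C4 joins Pd1 as part of the bound alkene. Behind the coordinates and energies stands OrbMol v2, which is a neural network potential. In the starting complex Pd1 carries bis(diphenylphosphino)ethane, and at the start H4 and C4 are held by Pd1 in an agostic contact that is not drawn. On Pd1, C2 lies opposite P3 at the start and the former H4 opposite P5 at the end, and no rearranged form was calculated.

A forecaster went first, given a note on the starting form, the drawing and the kind of step, and no number. It reasoned that the C4-H4 bond already leaned into the vacant site on Pd1, stretched and polarised, so that only a short slide of H4 onto the metal and a rotation of the C2-C4 unit toward a side-on alkene remained, and it settled on a small barrier. It took the arms of the rigid chelate to stay passive, as strong donors that left the metal rich enough to accept a hydride-like hydrogen, while the positive charge kept the metal electrophilic. It weighed the hydride and alkene against the agostic form, which they usually sit slightly above, credited the aryl on C4 for conjugating with the new double bond, and charged against that the chlorine and the benzyl ether, which crowded the alkene against the phenyl rings on phosphorus and twisted the ring. It committed to a mildly uphill step. On such a path it took the saddle point to be somewhat late, with Pd1-H4 almost a full hydride bond and C4-H4 well stretched.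

Now the calculation takes over from the forecast. OrbMol v2 aims to copy ωB97M-V/def2-TZVPD; a small network trained at that level on similar steps corrected the electronic energies. The system bears one positive charge overall, and no counterion was included. The scale is gas-phase electronic energy, from the first minimum. For your question, the computation finds a 5.0 kcal/mol barrier. The barrier is that of one initial conformer. The guess of 4.5 kcal/mol for the barrier lay 0.5 kcal/mol too low. The end lies 1.5 kcal/mol above the start, and on the end minus the start the forecaster named 3.0 kcal/mol, which is 1.5 kcal/mol too high. Electronic energies include no zero-point energy, while a hydrogen moves in this step.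

Follow the travelling hydrogen first, the atom your question is about. C4-H4 is 1.18 Å at the outset and 1.68 Å at the top, and the guess for C4-H4 at the saddle point, 1.55 Å, lay 0.13 Å too short. Pd1-H4 goes from 1.59 Å at the top to 1.57 Å at the finish, and the forecast of 1.60 Å for Pd1-H4 in the transition state ended up 0.01 Å too long.

Then turn to the carbons that end up as the alkene. Pd1-C4 is 2.34 Å at the outset and 2.27 Å at the top. Pd1-C2 is 2.03 Å at the outset, 2.14 Å at the top and 2.29 Å at the finish. At the top C2-C4 reads 1.41 Å; it is 1.49 Å at the outset and 1.36 Å at the finish.

Last come the chelate arms and the angle that places H4 on the metal. At the outset Pd1-P5 is 2.25 Å, at the top 2.33 Å, at the finish 2.37 Å. Pd1-P3 stands at 2.29 Å at the top, against 2.36 Å at the outset and 2.24 Å at the finish. At the top the angle P3-Pd1-H4 is 97°, at the finish 83°.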